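A: We stand at the reactant end of the path, with the ring as drawn: `C[C:4]1=[C:10](c2ccco2)[CH2:9][CH:6]=[CH:11][CH2:8]1>>C[c:4]1[c:10](-c2ccco2)[cH:9][cH:6][cH:11][cH:8]1.[H][H]`.
B: Take me round that ring atom by atom.
A: It has six members. C4 carries the methyl group and C10 the furan ring, and those two atoms share a double bond. C6 and C11 share the other one. C9 is the methylene carbon between C10 and C6, and C8 is the methylene carbon between C4 and C11.
B: So on either way round the ring, two atoms lie between the two methylene carbons.
A: Yes, C10 and C4 on one side, C6 and C11 on the other.
B: And what does the drawing make of it?
A: The step drawn here, read from left to right, is a loss of dihydrogen from a cyclohexa-1,4-diene to an arene.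
B: Which bonds does the drawing change?
A: H9 leaves C9 and H8 leaves C8, so H9-C9 and C8-H8 break and H9-H8 forms. That is two bonds broken and one made, on a ring that keeps all six of its atoms. The methyl group stays on C4 and the furan ring on C10.
B: What conventions go with the numbers?
A: Unless something else is named, an energy here is an electronic energy at B3LYP-D3(BJ)/def2-SVP in the gas phase, and a barrier is counted from the minimum at the reactant end of the path. By bond order is meant the Wiberg bond order in the IAO basis.
B: Then take the three bonds by their labels: H9-H8, H9-C9 and C8-H8.
A: For those three, at 2% of the stretch of the path in which the bonds change the electronic energy at B3LYP-D3(BJ)/def2-SVP in the gas phase is 20.5 kcal/mol above the minimum at the reactant end of the path, with H9-H8 at 1.62 Å (bond order 0.04), H9-C9 at 1.15 Å (0.87), C8-H8 at 1.15 Å (0.86).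
B: Where does the transition state lie?
A: The transition state lies at 36% of the stretch of the path in which the bonds change. The climb to it comes out as a barrier in electronic energy above the minimum at the reactant end of the path at B3LYP-D3(BJ)/def2-SVP in the gas phase that comes to 45.9 kcal/mol. Beside that stands a barrier in electronic energy above the minimum at the reactant end of the path at ωB97M-V/def2-TZVP//B3LYP-D3(BJ)/def2-SVP in the gas phase that comes to 49.5 kcal/mol.
B: How far have the three bonds come there?
A: The three forming and breaking bonds have made 48% of their change in bond order at the transition state, on average: by that measure (under 40% early, over 60% late) it is central; where it lies on the way, in per cent of the stretch, is another measure.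
B: Do C8-H8 and H9-C9 change together, or one after the other?
A: Along the path C8-H8 and H9-C9 change together. The path has a single stage.
B: Then come back to H9-H8, with H9-C9 and C8-H8 beside it.
A: At 74% of the stretch of the path in which the bonds change the electronic energy at B3LYP-D3(BJ)/def2-SVP in the gas phase is 31.8 kcal/mol above the minimum at the reactant end of the path, with H9-H8 at 0.78 Å (bond order 0.86), H9-C9 at 1.90 Å (0.10), C8-H8 at 1.91 Å (0.10). At 74% of that stretch the path is not yet at its end: the energy there lies 33.3 kcal/mol above the minimum at the product end of the path. The step has a reaction energy in electronic energy between the minima at the two ends of the path at B3LYP-D3(BJ)/def2-SVP in the gas phase that comes to -1.5 kcal/mol.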